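Notes to self, reading the drawing: in `C[C:2](=[CH2:9])[N-:7][N+:1]#[C:4]C>>C[C:2]1=[N:7][N:1]=[C:4](C)[CH2:9]1` a methyl group sits on C4, a second methyl group sits on C2, and C9 is a methylene end carrying two hydrogens. As drawn, from left to right, this step is a 1,5-electrocyclisation of an N-vinyl nitrile imine. The reactant is an open chain: C9 is double-bonded to C2, C2 is bonded to N7, N7 to N1, and N1 is triple-bonded to C4. N7 carries the formal minus charge, N1 the formal plus charge. The product is a five-membered ring with two adjacent nitrogens and no formal charges. The new bond is C4-C9, which closes the ring. No bond breaks as drawn. C2-C9 drops to a single bond, N7-C2 rises to a double bond, and C4-N1 drops to a double bond from the triple bond of the reactant. The two levels differ in how the energy is computed, not in the structures: the geometries are those of B3LYP-D3(BJ)/def2-SVP; reaction energies are differences between the reactant and the product, each at its lowest located minimum; the comparison is of electronic energies in the gas phase. For this step the calculation gives a reaction energy of -45.3 kcal/mol at M06-2X/def2-TZVP and of -50.8 kcal/mol at ωB97M-V/def2-TZVP: a shift of -5.5 kcal/mol. For this class (133 counted steps), shifts run from -6.5 kcal/mol to -5.1 kcal/mol in eight cases of ten, with a median of -5.8 kcal/mol; among those counted, this step lies inside that span. For a further step of this class, the class's rule gives that step's reaction energy at ωB97M-V/def2-TZVP as the one at M06-2X/def2-TZVP less 5.8 kcal/mol, give or take 0.7 kcal/mol, that span's farthest reach from its median; what the margin covers is the shift's spread among the counted steps, not the error of either level. Applied to this step, the rule turns -45.3 kcal/mol into -51.1 kcal/mol (less 5.8 kcal/mol), against -50.8 kcal/mol at ωB97M-V/def2-TZVP, 0.3 kcal/mol away, inside the margin.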